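`COC[C:2](=O)[C@@:1]1(C)[CH:5]=[CH:3][CH:4]=[CH:9]1`

Read this reaction with two bonds in view, the one to be made, C2-C5, and the one to be broken, C2-C1: `COC[C:2](=O)[C@@:1]1(C)[CH:5]=[CH:3][CH:4]=[CH:9]1>>COC[C:2](=O)[C@@H:5]1[C:1](C)=[CH:9][CH:4]=[CH:3]1`. The step drawn here, read from left to right, is a [1,5]-sigmatropic shift of an acyl group around a cyclopentadiene ring.

The reactant is a neutral cyclopentadiene, and its five-membered carbon ring runs C1, C5, C3, C4, C9 and back to C1. As drawn, the ring holds two double bonds, C5-C3 and C4-C9, linked by the single bond C3-C4. C5, C3, C4 and C9 each carry one hydrogen. C1 is the saturated ring carbon, and it has four bonds to carbon: one to each of its ring neighbours C5 and C9, one to a methyl group, and one to C2. C2 is the carbonyl carbon of a methoxyacetyl group, with its double bond to oxygen and a methylene carbon that bears the methoxy group.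

The acyl group is the part that changes its place of attachment. C2-C1 breaks and C2-C5 forms, and the acyl group passes from C1 to its ring neighbour C5 with its oxygen, methylene and methoxy atoms all bonded as they were. Of the two ring neighbours of C1, the drawing takes C5 as the new partner of C2. The five ring atoms stay in the ring in the same sequence, and the methyl group stays on C1. Around the ring, C5-C3 drops to a single bond, C4-C9 drops to a single bond, C1-C9 rises to a double bond and C3-C4 rises to a double bond. Reactant and product are isomers, with the same atoms in both.

The product is again a cyclopentadiene. Its saturated ring carbon is now C5, which bears the acyl group and its one hydrogen and has four different groups on it, and C1 is a double-bonded ring carbon that bears the methyl group.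

In this class one molecule passes through the saddle point; level, geometries and harmonic frequencies: B3LYP-D3(BJ)/def2-SVP; an ideal gas, 298.15 K, 1 atm; barriers count from the reactant at its lowest located minimum. A Gibbs free energy of activation adds to the electronic barrier the changes in zero-point energy, thermal enthalpy and, times minus the temperature, entropy. This reaction's barrier: 20.1 kcal/mol in electronic energy, 20.0 kcal/mol in free energy; the correction is -0.1 kcal/mol. In the 145 reactions counted for this class the median correction is -0.6 kcal/mol, four in five from -1.4 kcal/mol to +0.1 kcal/mol; here it lies inside that range. For a further reaction of the class: its electronic barrier less 0.6 kcal/mol, margin 0.8 kcal/mol: enough in at least four of five counted reactions. What the median correction gives here, 19.5 kcal/mol, misses the computed 20.0 kcal/mol by 0.5 kcal/mol: inside the margin.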